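What does it cost to walk a trifluorosilyl group from one end of a three-carbon chain to the other? Here is the drawing: `C[Si](C)(C)O/[CH:2]=[CH:9]/[CH2:7][Si:1](F)(F)F>>C[Si](C)(C)O[C@@H:2]([CH:9]=[CH2:7])[Si:1](F)(F)F`. The step drawn here, read from left to right, is a 1,3-silyl shift of an allylsilane.

Read the left side first. Si1, carrying three fluorines, sits on the methylene carbon C7. C7 is joined to C9, and C9 is double-bonded to C2, which carries the oxygen of the trimethylsilyloxy group. On the right side, C2 holds both that oxygen and Si1, and C7 is the end of a vinyl group. So the silicon changes carbons: Si1-C2 forms and Si1-C7 breaks. The chain between them reorganises as well: C7-C9 rises to a double bond and C9-C2 drops to a single bond.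

That leaves plain questions. How stretched are the two silicon-carbon bonds at the transition state? How far has each one come, and where does that point lie between reactant and product? What happens to the charge on the atoms involved?

The calculated end points give an Si1-C7 distance of 1.85 Å at the reactant end of the path and an Si1-C2 distance of 1.88 Å at the product end of the path. Between them, the optimised structure has lengths of 2.13 Å for Si1-C2 and 2.19 Å for Si1-C7 at the transition state. The charges are IAO charges and the bond orders are of Wiberg's kind, in the IAO basis, at B3LYP-D3(BJ)/def2-SVP. On that measure, Si1-C2 has made 45% of its change in bond order at the transition state, and Si1-C7 has made 62% of its change in bond order. The two forming and breaking bonds have made 54% of their change in bond order on average, and the transition state is central. The path has a single stage. Along the carbon chain, the same structure has a C7-C9 bond order of 1.28 at the transition state and a C9-C2 bond order of 1.23.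

Now the charges, each beside its starting value. The carbon that loses silicon goes from C7 with a charge of -0.58 e at the reactant end of the path to C7 with a charge of -0.49 e at the transition state. The carbon that takes silicon goes from C2 with a charge of 0.07 e at the reactant end of the path to C2 with a charge of -0.09 e at the transition state. The silicon itself appears as Si1 with a charge of 1.76 e at the reactant end of the path and as Si1 with a charge of 1.74 e at the transition state.

So how high is the climb, and where does the step end? Barriers are counted from the reactant at its lowest located minimum; unless something else is named they are given in electronic energy, in the gas phase, at ωB97M-V/def2-TZVP//B3LYP-D3(BJ)/def2-SVP. For this step the calculation gives a barrier of 50.4 kcal/mol in electronic energy above the reactant at its lowest located minimum at ωB97M-V/def2-TZVP//B3LYP-D3(BJ)/def2-SVP in the gas phase. At the far end of the path stands a reaction energy in electronic energy between the reactant and the product, each at its lowest located minimum at ωB97M-V/def2-TZVP//B3LYP-D3(BJ)/def2-SVP in the gas phase that comes to 8.4 kcal/mol.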